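How high is the barrier of this step, when one saddle point can be quoted as so many numbers?

Let us start with the drawing, `[CH:7]#[N+:2][CH2-:4].CC[C:9]#[CH:6]>>CC[C:9]1=[CH:6][CH:7]=[N:2][CH2:4]1`. On the left, C7 carries one hydrogen and is triple-bonded to N2, and N2 carries the methylene end C4. N2 bears the positive formal charge and C4 the negative one. In the partner, C6 is the terminal carbon with its hydrogen, and C9 carries the ethyl group. Two bonds form, C7-C6 and C4-C9. The product is a five-membered ring that keeps the ethyl group. As drawn, from left to right, this step is a 1,3-dipolar cycloaddition of a nitrile ylide to an alkyne.

Before any calculation, what might one have said from these structures? The forecaster reasoned that the bent dipole would have a high-lying filled orbital and a small gap to the empty orbital of the alkyne. The ethyl group should raise that empty orbital slightly and lift the barrier. Bonding C4 to the substituted carbon C9 should add to the cost, and bending the alkyne should add again. The forecaster reasoned that two new carbon-carbon sigma bonds would replace an alkyne pi bond and the weak bonding of the dipole. It judged that the product would gain no extra ring stabilisation. It concluded that turning a high-energy dipole into closed-shell bonds would still make the reaction energy negative.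

Now to your question, one kind of energy at a time. Unless the sentence names something else, read every energy as electronic energy at ωB97M-V/def2-TZVP on geometries from B3LYP-D3(BJ)/def2-SVP in the gas phase and every barrier as measured from the separated molecules. The bare saddle point comes out at a barrier of 10.4 kcal/mol above the separated molecules, in electronic energy at ωB97M-V/def2-TZVP//B3LYP-D3(BJ)/def2-SVP in the gas phase. The blind forecast of 10.0 kcal/mol for the barrier in electronic energy above the separated molecules at ωB97M-V/def2-TZVP//B3LYP-D3(BJ)/def2-SVP in the gas phase turned out 0.4 kcal/mol too low, which counts as a hit.

The first correction is vibrational, and it gives a barrier of 11.5 kcal/mol above the separated molecules, in electronic energy with zero-point energy at ωB97M-V/def2-TZVP//B3LYP-D3(BJ)/def2-SVP in the gas phase.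

The enthalpy of activation is the enthalpy of the saddle point minus that of the separated molecules, with zero-point and thermal vibrational energy included. For this step the calculation arrives at a barrier of 11.0 kcal/mol above the separated molecules, in enthalpy at ωB97M-V/def2-TZVP//B3LYP-D3(BJ)/def2-SVP in the gas phase.

Next we turn to free energy, where the plain harmonic treatment gives a barrier of 22.5 kcal/mol above the separated molecules, in free energy (harmonic, 1 atm) at ωB97M-V/def2-TZVP//B3LYP-D3(BJ)/def2-SVP in the gas phase. Handling the low modes separately yields a barrier of 22.9 kcal/mol above the separated molecules, in free energy (low modes after Grimme, 1 atm) at ωB97M-V/def2-TZVP//B3LYP-D3(BJ)/def2-SVP in the gas phase.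

The standard state is the remaining choice. The harmonic treatment now gives a barrier of 20.6 kcal/mol above the separated molecules, in free energy (harmonic, 1 M) at ωB97M-V/def2-TZVP//B3LYP-D3(BJ)/def2-SVP in the gas phase. The low-mode treatment gives a barrier of 21.0 kcal/mol above the separated molecules, in free energy (low modes after Grimme, 1 M) at ωB97M-V/def2-TZVP//B3LYP-D3(BJ)/def2-SVP in the gas phase.

So each of these is a correct answer, provided you say which kind of energy you mean. Where does the step lead?

The path ends show a -88.5 kcal/mol reaction energy between the minima at the two ends of the path, in electronic energy at B3LYP-D3(BJ)/def2-SVP in the gas phase.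

They also show a -91.9 kcal/mol reaction energy between the minima at the two ends of the path, in electronic energy at ωB97M-V/def2-TZVP//B3LYP-D3(BJ)/def2-SVP in the gas phase.

The relaxed molecules show a -95.0 kcal/mol reaction energy between the separate, relaxed molecules of the two sides, in electronic energy at ωB97M-V/def2-TZVP//B3LYP-D3(BJ)/def2-SVP in the gas phase.

The blind forecast of -72.0 kcal/mol for the reaction energy in electronic energy between the separate, relaxed molecules of the two sides at ωB97M-V/def2-TZVP//B3LYP-D3(BJ)/def2-SVP in the gas phase turned out 23.0 kcal/mol too high.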